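The forecaster could see the structures, the bonds that change, the level and the medium, but no number of the calculation. The step is drawn as `Fc1ccc([C:3]#[N+:8][CH2-:6])cc1.O=C1OC[CH:4]=[CH:1]1>>O=C1OC[C@H:4]2[C:3](c3ccc(F)cc3)=[N:8][CH2:6][C@@H:1]12`. As drawn, from left to right, this step is a 1,3-dipolar cycloaddition of a nitrile ylide to an alkene. Partner A is `[CH2-:6][N+:8]#[C:3]c1ccc(F)cc1`, which bears C3, C6 and N8, and partner B is `O=C1[CH:1]=[CH:4]CO1`, which bears C1 and C4. In partner A, N8 stands between C3, which bears the fluorophenyl ring, and the methylene end C6, which carries the formal negative charge. In partner B, C1 is bonded to the carbonyl carbon and C4 to the ring methylene group. Two bonds form, C3-C4 and C6-C1. The product holds two fused five-membered rings.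

The forecaster reasoned that C6 was the nucleophilic end of the dipole and that C3 was its electrophilic end, but this is probably mistaken, since the nucleophilic end of such a nitrile ylide is usually the nitrile carbon, here C3. It reasoned that the carbonyl group would make C4 the most electrophilic site of partner B. The forecaster concluded that joining C6 to C1 and C3 to C4 would be a mismatch. That supposed mismatch should push the barrier up, but the forecaster thought that a reactive dipole and a good acceptor would keep it in check. The forecaster expected C6-C1 to be the shorter of the two forming bonds, because on its reading C6 should be the softest end of the dipole. On the same reading, C3-C4 should stay the longer one because it would join two electrophilic carbons. The forecaster expected an early transition state because the ring closure should release a great deal of energy.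

What follows is electronic energy at ωB97X-D/def2-TZVP on geometries from B3LYP-D3(BJ)/def2-SVP in the gas phase, with each barrier counted from the separated molecules, wherever nothing else is named. The calculation finds a barrier of 2.2 kcal/mol in electronic energy above the separated molecules at ωB97X-D/def2-TZVP//B3LYP-D3(BJ)/def2-SVP in the gas phase. The blind forecast of 9.0 kcal/mol for the barrier in electronic energy above the separated molecules at ωB97X-D/def2-TZVP//B3LYP-D3(BJ)/def2-SVP in the gas phase was 6.8 kcal/mol too high. The whole step comes with a reaction energy of -73.8 kcal/mol in electronic energy between the separate, relaxed molecules of the two sides at ωB97X-D/def2-TZVP//B3LYP-D3(BJ)/def2-SVP in the gas phase. The path has a single stage, and its saddle point has a single imaginary frequency of 256i cm-1.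

Next comes the geometry of that saddle point. The optimised structure has a C3-C4 distance of 2.33 Å at the transition state. The forecast of 2.55 Å for C3-C4 was 0.22 Å too long. The other forming bond stands at a C6-C1 distance of 2.60 Å. The forecast of 2.25 Å for C6-C1 was 0.35 Å too short. The finished ring has a C3-C4 distance of 1.53 Å at the product end of the path and a C6-C1 distance of 1.55 Å.

On the cost of deforming the partners, the electronic distortion energy of partner A at B3LYP-D3(BJ)/def2-SVP in the gas phase, 8.2 kcal/mol, is larger than that of partner B, 4.6 kcal/mol. Against these costs stands an electronic interaction energy of -15.1 kcal/mol between the two distorted partners at the transition state at B3LYP-D3(BJ)/def2-SVP in the gas phase. Turning to the frontier orbitals, the gap from the HOMO of partner A to the LUMO of partner B at B3LYP-D3(BJ)/def2-SVP, 4.0 eV, is smaller than the gap from the HOMO of partner B to the LUMO of partner A at B3LYP-D3(BJ)/def2-SVP, 6.0 eV. The charges are IAO charges and the bond orders are of Wiberg's kind, in the IAO basis, at B3LYP-D3(BJ)/def2-SVP. At the saddle point, partner A has given up 0.19 e of charge at the transition state. Within the old frameworks the computed structure has a C4-C1 bond order of 1.58 at the transition state and a C6-N8 bond order of 1.51. The new bonds show a C3-C4 bond order of 0.27 and a C6-C1 bond order of 0.18. On average the two forming bonds stand at 23% of their change in bond order. The blind forecast that the transition state would be early holds: this is an early transition state.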